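The methyl member is `C[SiH2:7][O:8]/[CH:4]=[CH:2]\[C:6](C)=[O:9]>>C[SiH2:7][O:9]/[C:6](C)=[CH:2]\[CH:4]=[O:8]`, the pentafluorophenyl member `C[C:6](=[O:9])/[CH:2]=[CH:4]\[O:8][SiH2:7]c1c(F)c(F)c(F)c(F)c1F>>C/[C:6]([O:9][SiH2:7]c1c(F)c(F)c(F)c(F)c1F)=[CH:2]/[CH:4]=[O:8]`.

Read from left to right, both reactions drawn here are of one class: each is a 1,5-shift of a silyl group between the two oxygens of a silyl enol ether of a 1,3-dicarbonyl compound.

One change separates the two structures: the group on Si7, a methyl group in the methyl member and a pentafluorophenyl group, joined through a ring carbon, in the pentafluorophenyl member. Keep this straight later: that group stands directly on a reacting atom. None of the group's own atoms is involved in a bond that forms or breaks. Si7 also carries two hydrogens in both members.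

The rest of the reactant is the same in both. Si7 is bound to O8, O8 to the vinyl carbon C4, and C4 doubly to C2. C2 is singly bound to C6, a ketone carbon holding O9 and a methyl group of its own. That methyl on C6 is a separate group from the one on silicon and is present in both members.

In both reactions O9-Si7 forms and O8-Si7 breaks. In the same step C6-C2 and C4-O8 each rise to a double bond, while O9-C6 and C2-C4 each drop to a single bond.

Each product is again a silyl enol ether, with Si7 now on O9. C6 is the vinyl carbon there, doubly bound to C2, and C4 has become an aldehyde carbon holding O8.

The two barriers have the same kind of zero: the reactant at its lowest located minimum; a gap is called only where it is larger than 1.0 kcal/mol; the geometries come from B3LYP-D3(BJ)/def2-SVP for both kinds of energy, the harmonic frequencies from the same level; every barrier below is computed at B3LYP-D3(BJ)/def2-SVP in the gas phase; the free energies are for 298.15 K, each molecule taken as an ideal gas at 1 atm.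

The methyl member comes to a barrier of 6.0 kcal/mol in electronic energy, the pentafluorophenyl member to one of 4.2 kcal/mol; between the two lies a gap of 1.8 kcal/mol, the pentafluorophenyl member being the lower.

In free energy the calculation gives 7.3 kcal/mol for the methyl member and 5.3 kcal/mol for the pentafluorophenyl member: the two lie 2.0 kcal/mol apart, and the pentafluorophenyl member has the lower barrier.

With the change of the kind of energy the methyl member's barrier moves by +1.3 kcal/mol and the pentafluorophenyl member's by +1.1 kcal/mol; taken as the pentafluorophenyl member's barrier less the methyl member's, the gap is -1.8 kcal/mol in electronic energy and -2.0 kcal/mol in free energy, a move of 0.2 kcal/mol.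

With 42 pairs of 51 reactions of this class counted, the same change of the kind of energy moves a barrier by 1.2 kcal/mol in the median and a pair's gap by 0.4 kcal/mol, sizes without sign; eight of ten gaps move by 0.6 kcal/mol or less; among the 16 pairs with a called gap in electronic energy the order is the same in free energy for 13, the other way round for none and too close to call for 3; this pair is one of those counted.

If a further pair of this class is in question, what the gap is in electronic energy serves as the estimate in free energy, and eight of ten stay within 0.6 kcal/mol of that; the barriers themselves move at least twice as far: 1.2 kcal/mol in the median against 0.4 kcal/mol; the 0.6 kcal/mol comes from the spread of the gaps' moves and says nothing of the error of the harmonic treatment.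

The gap of this pair moves by 0.2 kcal/mol, which lies within the 0.6 kcal/mol that covers eight cases of ten; the order of the two holds, with the pentafluorophenyl member the lower in electronic energy as in free energy.

How often such an estimate holds was counted on some computed cases of the class; for further cases it may hold less often.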